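`C[C:7]([CH3:2])=[CH:8]/[CH:9]=[N:1]/C1CC1>>C[C:7](=[CH2:2])/[CH:8]=[CH:9]\[NH:1]C1CC1`

`C[C:7]([CH3:2])=[CH:8]/[CH:9]=[N:1]/c1cccc(C(F)(F)F)c1>>C[C:7](=[CH2:2])/[CH:8]=[CH:9]\[NH:1]c1cccc(C(F)(F)F)c1`

Each of the two reactions drawn here, read from left to right, is a [1,5] sigmatropic shift of hydrogen from a methyl group, cis to the imine carbon and facing the lone pair of nitrogen, to the nitrogen of a 1-azadiene, giving a dienamine.

Both the cyclopropyl member and the 3-(trifluoromethyl)phenyl member start from one chain of four atoms, N1, C9, C8 and C7, with double bonds at C9-N1 and C7-C8 and a single bond at C8-C9. C8 and C9 each bear one hydrogen. C7 carries two methyl groups: the one built on C2 holds H2, and the other forms and breaks no bond as drawn. In each reaction one bond breaks and one forms: the H2-C2 bond breaks, and the H2-N1 bond forms. The double bonds shift along the chain in the same step. C2-C7 rises to a double bond, and C8-C9 rises to a double bond. C7-C8 drops to a single bond, and C9-N1 drops to a single bond. One group differs, and it stands on N1, the atom that gains the new bond to H2. In the cyclopropyl member, N1 is joined to a carbon of a three-membered ring. In the 3-(trifluoromethyl)phenyl member, N1 is joined to a carbon of a benzene ring, and the trifluoromethyl group stands on that ring meta to the carbon bearing N1. Each product is a dienamine: N1 carries the former H2 and the varied group, C2 is a terminal methylene on C7, C7 keeps its other methyl group, and C7 and N1 stand cis across the C8-C9 double bond. No bond of either ring forms or breaks.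

A gap is called only where it is larger than 1.0 kcal/mol; no structure is optimised anew in the solvent model: the geometries are the gas-phase ones; the barriers are given in electronic energy, all of them at B3LYP-D3(BJ)/def2-SVP; the zero of both barriers is the reactant at its lowest located minimum.

The cyclopropyl member's barrier stands at 28.6 kcal/mol and the 3-(trifluoromethyl)phenyl member's at 25.3 kcal/mol in the gas phase: the 3-(trifluoromethyl)phenyl member has the lower barrier, by 3.3 kcal/mol.

The barriers in a conductor-like polarizable continuum model of toluene are 29.4 kcal/mol for the cyclopropyl member and 25.4 kcal/mol for the 3-(trifluoromethyl)phenyl member, a gap of 4.0 kcal/mol with the 3-(trifluoromethyl)phenyl member as the lower.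

Going from the gas phase to the conductor-like model of toluene, the barrier of the cyclopropyl member moves by +0.8 kcal/mol, that of the 3-(trifluoromethyl)phenyl member by +0.1 kcal/mol; the gap, the 3-(trifluoromethyl)phenyl member's barrier less the cyclopropyl member's, goes from -3.3 kcal/mol to -4.0 kcal/mol: a move of 0.7 kcal/mol.

Over 163 counted pairs, made of 135 reactions of this class, by size, the median move is 0.2 kcal/mol for a barrier and 0.2 kcal/mol for a gap, and eight gaps of ten move by 0.6 kcal/mol or less; taken over the 91 pairs whose gap is called in the gas phase: the same order in the conductor-like model of toluene in 86, the other order in none, too close to call in 5; this pair is one of those counted.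

With a further pair of the class in view, carry the gap over from the gas phase to the conductor-like model of toluene unchanged and allow 0.6 kcal/mol, which covers eight cases of ten; a barrier's own median move, 0.2 kcal/mol, does not exceed a gap's 0.2 kcal/mol; how true the continuum model is lies outside these numbers.

With 0.7 kcal/mol, the move of this pair's gap lies beyond the allowance of 0.6 kcal/mol; the 3-(trifluoromethyl)phenyl member has the lower barrier in the gas phase and in the conductor-like model of toluene alike: the order holds.

How often such an estimate holds was counted on some computed cases of the class; for further cases it may hold less often.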